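What does this ring do in this step, and in what order do its bonds change?

Start from the drawing: `C[C:9]1=[C:4](c2c(F)c(F)c(F)c(F)c2F)[O:10][C:3](=[O:1])[C:7]1=[O:8]>>C[C:9]([C:4](c1c(F)c(F)c(F)c(F)c1F)=[O:10])=[C:7]=[O:8].[C-:3]#[O+:1]`. The ring on the left has five members. C9 carries a methyl group, and C4 carries a pentafluorophenyl group. These two carbons are joined by a double bond. O10 links C4 to C3. C3 bears the carbonyl oxygen O1, C7 bears the carbonyl oxygen O8, and C3 and C7 are bonded to each other. The step drawn here, read from left to right, is a loss of carbon monoxide from a furan-2,3-dione to an alpha-oxoketene.

Now compare the two sides of the arrow. Two bonds break, O10-C3 and C3-C7, and C3 and O1 stand alone as carbon monoxide on the right. C7-C9 rises to a double bond, O10-C4 rises to a double bond, and C9-C4 drops to a single bond.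

What would one expect from these structures? The forecaster reasoned from the reverse reaction. There the carbon of carbon monoxide would attach to C7 first, and O10 would close onto C3 later. Forward, O10-C3 should then break ahead of C3-C7. The forecaster expected a clear lag of the second bond to give a path in two stages, with ring opening at O10-C3 in the first stage and rupture of C3-C7 in the second. The transition state should be central, since the step should be endothermic and the leaving fragment should already be forming its triple bond. The forecaster judged the barrier from the type of ring.

Now follow the path from the reactant end. Unless something else is named, an energy here is an electronic energy at B3LYP-D3(BJ)/def2-SVP in the gas phase, and a barrier is counted from the minimum at the reactant end of the path. The charges are IAO charges and the bond orders are of Wiberg's kind, in the IAO basis.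

Where does the transition state lie? The transition state lies at 50% of the stretch of the path in which the bonds change. On the bonds O10-C3 and C3-C7, at 50% of the stretch of the path in which the bonds change the electronic energy at B3LYP-D3(BJ)/def2-SVP in the gas phase is 31.4 kcal/mol above the minimum at the reactant end of the path, with O10-C3 at 2.12 Å (bond order 0.21), C3-C7 at 2.09 Å (0.35).

In the calculation, the climb comes out as a barrier in electronic energy above the minimum at the reactant end of the path at ωB97M-V/def2-TZVP//B3LYP-D3(BJ)/def2-SVP in the gas phase that comes to 30.6 kcal/mol. The path's own energies give a barrier in electronic energy above the minimum at the reactant end of the path at B3LYP-D3(BJ)/def2-SVP in the gas phase that comes to 31.4 kcal/mol. The blind forecast of 30.0 kcal/mol for the barrier in electronic energy above the minimum at the reactant end of the path at B3LYP-D3(BJ)/def2-SVP in the gas phase lies 1.4 kcal/mol under the calculated value and counts as a hit. The blind forecast that the transition state would be central does not hold: the two breaking bonds have made 70% of their change in bond order at the transition state, on average: by that measure (under 40% early, over 60% late) it is late; where it lies on the way, in per cent of the stretch, is another measure.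

Do the two bonds change together or one after the other? The blind forecast that O10-C3 would change before C3-C7 along the path holds: along the path C3-C7 lags behind O10-C3. O10-C3 reaches half of its change at 24% of the stretch of the path in which the bonds change, and C3-C7 reaches half of its change at 44% of that stretch.

How many stages does the path have? The blind forecast that the path would run in two stages does not hold: the path has a single stage.

Then, for O10-C3 and C3-C7 once more, at 98% of the stretch of the path in which the bonds change the electronic energy at B3LYP-D3(BJ)/def2-SVP in the gas phase is 26.9 kcal/mol above the minimum at the reactant end of the path, with O10-C3 at 2.49 Å (bond order 0.07), C3-C7 at 2.69 Å (0.05). The point at 98% of that stretch is not the path's end: its energy stands 5.6 kcal/mol above the minimum at the product end of the path. The calculation gives a reaction energy of 21.3 kcal/mol in electronic energy between the minima at the two ends of the path at B3LYP-D3(BJ)/def2-SVP in the gas phase.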